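`CC(=O)[C:6]#[N+:9][O-:1].C/[CH:3]=[CH:8]/C#N`

Two bonds have to be made here: C6-C3 forms and O1-C8 forms. The partners are `CC(=O)[C:6]#[N+:9][O-:1]`, which carries an acetyl group on C6, and `C/[CH:3]=[CH:8]/C#N`, which has a methyl group on C3 and a cyano group on C8. In the product `CC(=O)[C:6]1=[N:9][O:1][C@H:8](C#N)[C@H:3]1C` the triple bond C6-N9 drops to a double bond and the double bond C3-C8 drops to a single bond. At the transition state the reacting atoms form a ring of five atoms.

How high is the climb to that ring? And how many different answers can one saddle point give, depending on how the energy is counted and which method is asked?

A convention comes before any number: unless something else is named, an energy here is an electronic energy at ωB97M-V/def2-TZVP on geometries from B3LYP-D3(BJ)/def2-SVP in the gas phase, and a barrier is counted from the separated molecules. On that footing the calculation finds an 11.4 kcal/mol barrier in electronic energy above the separated molecules at ωB97M-V/def2-TZVP//B3LYP-D3(BJ)/def2-SVP in the gas phase.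

Now the kind of energy, one at a time. With the vibrations of the resting molecules counted in, the same saddle point has a 12.3 kcal/mol barrier in electronic energy with zero-point energy above the separated molecules at ωB97M-V/def2-TZVP//B3LYP-D3(BJ)/def2-SVP in the gas phase. The thermal terms then give an 11.7 kcal/mol barrier in enthalpy above the separated molecules at ωB97M-V/def2-TZVP//B3LYP-D3(BJ)/def2-SVP in the gas phase. What happens when two molecules become one and the free energy is taken? Computed that way, the step shows a 25.0 kcal/mol barrier in free energy (harmonic, 1 atm) above the separated molecules at ωB97M-V/def2-TZVP//B3LYP-D3(BJ)/def2-SVP in the gas phase. As for the size of that move, going from electronic energy to free energy (harmonic, 1 atm) at B3LYP-D3(BJ)/def2-SVP in the gas phase raises the barrier, counted from the separated molecules, by 13.6 kcal/mol. With the softest vibrations handled differently, the result is a 25.5 kcal/mol barrier in free energy (low modes after Grimme, 1 atm) above the separated molecules at ωB97M-V/def2-TZVP//B3LYP-D3(BJ)/def2-SVP in the gas phase.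

The standard state of a free energy for dissolved species is the agreed reference concentration, one mole per litre, at which every species is counted, in place of the reference pressure used for gases. On that basis the saddle point stands at a 23.6 kcal/mol barrier in free energy (low modes after Grimme, 1 M) above the separated molecules at ωB97M-V/def2-TZVP//B3LYP-D3(BJ)/def2-SVP in the gas phase.

What do other methods say about the very same geometries? Side by side, with the saddle point and the minima on both sides kept as optimised at B3LYP-D3(BJ)/def2-SVP, the barrier in electronic energy above the separated molecules in the gas phase comes to 6.1 kcal/mol at B3LYP-D3(BJ)/def2-SVP, 12.0 kcal/mol at B3LYP/6-31G(d), 4.7 kcal/mol at B3LYP-D3(BJ)/6-31G(d), 8.5 kcal/mol at PBE0-D3(BJ)/def2-TZVP and 11.4 kcal/mol at ωB97M-V/def2-TZVP. Against the method that made the geometries, going from B3LYP-D3(BJ)/def2-SVP to B3LYP/6-31G(d)//B3LYP-D3(BJ)/def2-SVP, in electronic energy in the gas phase, raises the barrier, counted from the separated molecules, by 5.9 kcal/mol. In turn, going from B3LYP-D3(BJ)/def2-SVP to B3LYP-D3(BJ)/6-31G(d)//B3LYP-D3(BJ)/def2-SVP, in electronic energy in the gas phase, lowers the barrier, counted from the separated molecules, by 1.3 kcal/mol. Likewise, going from B3LYP-D3(BJ)/def2-SVP to PBE0-D3(BJ)/def2-TZVP//B3LYP-D3(BJ)/def2-SVP, in electronic energy in the gas phase, raises the barrier, counted from the separated molecules, by 2.5 kcal/mol.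

What is still open is the surroundings of the molecules. For the first solvent, going from the gas phase to a conductor-like polarizable continuum model of acetonitrile at B3LYP-D3(BJ)/def2-SVP, in electronic energy, raises the barrier, counted from the separated molecules, by 1.6 kcal/mol. With the other model of it, going from the gas phase to the SMD (solvation model based on density) continuum model of acetonitrile at B3LYP-D3(BJ)/def2-SVP, in electronic energy, raises the barrier, counted from the separated molecules, by 1.8 kcal/mol. For the second solvent, going from the gas phase to a conductor-like polarizable continuum model of toluene at B3LYP-D3(BJ)/def2-SVP, in electronic energy, moves the barrier, counted from the separated molecules, by 0.8 kcal/mol, which counts as about the same. Finally, going from the gas phase to the SMD (solvation model based on density) continuum model of toluene at B3LYP-D3(BJ)/def2-SVP, in electronic energy, raises the barrier, counted from the separated molecules, by 2.0 kcal/mol.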